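In `C=[CH:8][C:7](N)=O.N[CH:4]=[O:9]>>C=[CH:8][CH:4](N)[O:9][C:7](N)=O`, C8-C4 forms, C7-O9 forms and C7-C8 breaks. This step is classed by the bonds that change in it: a carbon-carbon bond forms, a carbon-oxygen bond forms, a carbon-carbon bond breaks and a carbon-oxygen double bond becomes a single bond; the other members are steps that start from two molecules, taken from a public data set and computed anew, that share this pattern. In the steps of one class the same bonds change and the same ones share an atom; the members have at most 10 non-hydrogen atoms.

What are the two molecules? One is acrylamide: a terminal methylene carbon is double-bonded to C8, C8 carries one hydrogen and is joined to C7, and C7 is the amide carbon, bearing an amino group and a carbonyl oxygen. The other is formamide, in which C4 bears one hydrogen, an amino group and O9, its carbonyl oxygen.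

What does each change do? C8-C4 forms and joins the two molecules at carbon. C7-O9 forms and joins them a second time, at the oxygen of formamide. C7-C8 breaks, and C4-O9 drops to a single bond.

Which atoms take part at the saddle point? There C8, C4, O9 and C7 form a ring of four atoms.

What is new in the product? It is a carbamate, with O9 now bridging C4 and C7. C7 bears the amino group, the carbonyl oxygen and O9. C4 is a saturated carbon bearing a hydrogen, an amino group, O9 and C8, the inner carbon of a vinyl group.

Counted from the separated molecules: electronic energies, gas phase, geometries from B3LYP-D3(BJ)/def2-SVP throughout. Between B3LYP-D3(BJ)/def2-SVP and ωB97M-V/def2-TZVP this step's barrier moves by +1.5 kcal/mol: from 74.1 kcal/mol to 75.6 kcal/mol. The class's own record, 73 steps computed alike: a median move of +3.8 kcal/mol, eight of ten from +2.1 kcal/mol to +5.8 kcal/mol: this step lies under the lower end of that span. To estimate the barrier at ωB97M-V/def2-TZVP of a next step computed alike, take its barrier at B3LYP-D3(BJ)/def2-SVP, add the median of the class and keep 2.0 kcal/mol as allowance; eight of ten or more of the counted steps lay inside. If nothing is added, this step's barrier at B3LYP-D3(BJ)/def2-SVP is 1.5 kcal/mol off the one at ωB97M-V/def2-TZVP; adding the median gives 77.9 kcal/mol and leaves 2.3 kcal/mol: outside the allowance; on this step the median added makes the miss larger, not smaller. This step is one of the 73 steps counted.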